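`N#CC[C:10](=[O:3])[CH:8]=[C:7]=[O:4].C[CH:6]=[O:9]`

Student: When someone quotes the barrier of this ring closure, which number do they mean?

Tutor: Start with the bonds. O3-C6 forms and C7-O9 forms, and these two new bonds join `N#CC[C:10](=[O:3])[CH:8]=[C:7]=[O:4]` and `C[CH:6]=[O:9]` into `C[C@@H:6]1[O:9][C:7](=[O:4])[CH:8]=[C:10](CC#N)[O:3]1`, a six-membered ring as drawn. Within that ring O3-C10 drops to a single bond, C10-C8 rises to a double bond, C8-C7 drops to a single bond and C6-O9 drops to a single bond. There is one saddle point, yet two things stay open. In which kind of energy is its height given? And from where is that height counted? A convention comes before any number: energies are given in electronic energy at ωB97M-V/def2-TZVP//B3LYP-D3(BJ)/def2-SVP in the gas phase, unless something else is named, and a barrier is counted from the separated molecules.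

Under that convention the calculation finds a 2.1 kcal/mol barrier in electronic energy above the separated molecules at ωB97M-V/def2-TZVP//B3LYP-D3(BJ)/def2-SVP in the gas phase. Now walk through the kinds of energy. With the vibrational ground state included, the same saddle point has a 4.0 kcal/mol barrier in electronic energy with zero-point energy above the separated molecules at ωB97M-V/def2-TZVP//B3LYP-D3(BJ)/def2-SVP in the gas phase. The thermal step leads to a 3.3 kcal/mol barrier in enthalpy above the separated molecules at ωB97M-V/def2-TZVP//B3LYP-D3(BJ)/def2-SVP in the gas phase. Next comes the free energy, where the computed value is a 16.2 kcal/mol barrier in free energy (harmonic, 1 atm) above the separated molecules at ωB97M-V/def2-TZVP//B3LYP-D3(BJ)/def2-SVP in the gas phase. How are the softest vibrations handled? In the treatment after Grimme each vibration's entropy is placed between that of a harmonic oscillator and that of a free rotor, closer to the rotor the softer the vibration is, while zero-point energy and enthalpy remain harmonic. Treated this way, the step shows a 16.7 kcal/mol barrier in free energy (low modes after Grimme, 1 atm) above the separated molecules at ωB97M-V/def2-TZVP//B3LYP-D3(BJ)/def2-SVP in the gas phase. Changing the standard state then yields a 14.8 kcal/mol barrier in free energy (low modes after Grimme, 1 M) above the separated molecules at ωB97M-V/def2-TZVP//B3LYP-D3(BJ)/def2-SVP in the gas phase.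

The second question is the starting point. The two molecules can meet in a complex ahead of the saddle point, and that complex is a zero of its own. Counted from it, the reaction has a 7.7 kcal/mol barrier in electronic energy above the complex of the two partners at ωB97M-V/def2-TZVP//B3LYP-D3(BJ)/def2-SVP in the gas phase. For the free energy from the same zero, the result is an 11.1 kcal/mol barrier in free energy (harmonic, 1 atm) above the complex of the two partners at ωB97M-V/def2-TZVP//B3LYP-D3(BJ)/def2-SVP in the gas phase. How far apart do the two zeros lie at the level of the geometry? There, counted from the complex of the two partners the barrier in electronic energy at B3LYP-D3(BJ)/def2-SVP in the gas phase is 7.6 kcal/mol higher than counted from the separated molecules. One caution: in a basis of this size each partner borrows the other's basis functions once the two are close, which lowers the complex and the transition state by a few kcal/mol against the separated molecules (basis-set superposition).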